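Let us put on the board what the forecaster could see and what it could not. It had the two drawn structures, the list of bonds that change, and the questions. It had no number from any calculation. The reactant is `C1N2[C@@H:7]([CH:6]=[O:2])[C@H:8]2[CH2:3]1`, and the product is `C1N2[CH:7]=[CH:6][O:2][CH:3]1[CH2:8]2`.

We read the drawings ourselves. In the reactant C7 carries the aldehyde group, whose carbon is C6 and whose oxygen is O2. C7, C8 and the nitrogen make a three-membered ring. C8, C3, one methylene carbon and the same nitrogen make a four-membered ring. H3 sits on C3. Between reactant and product C7-C8 breaks and C3-H3 breaks. C8-H3 forms and O2-C3 forms. O2-C6 drops to a single bond, and C6-C7 rises to a double bond. The reacting atoms form a ring of six at the saddle point.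

Now the forecast. The forecaster reasoned that C7-C8 would be the weakest bond in the reactant. It reasoned that cleaving it would open the three-membered ring and push electron density through the aldehyde group onto O2. The forecaster pictured C8 drawing H3 over from C3 as a hydride, while O2 would close onto C3. It expected a cost from reorganising four bonds in one transition state. The forecaster thought that the ring opening and the new conjugation would help, and it thought that the product would be the more stable side. From this the forecaster inferred its value for the barrier. It expected the hydrogen to sit roughly in the middle between C3 and C8, with C3-H3 stretched accordingly. The forecaster reasoned that the oxygen attack would come behind the hydrogen shift, so it expected O2-C3 to be long at the transition state. The forecaster concluded that the transition state would be central.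

The energies at B97-D3/def2-mSVP are electronic energies with zero-point energy in the gas phase, each side as the set optimised it: the energies and the saddle point come from the data set of Grambow, Pattanaik and Green, which checked that the motion of the imaginary mode fits the bonds that change and reports no path followed down from the saddle point. Ours, at B3LYP-D3(BJ)/def2-SVP on the set's geometries, are the bond orders (Wiberg, IAO basis), the IAO charges and any energy named at that level.

We begin with the geometry at the saddle point. The calculation gives 1.36 Å for C8-H3 and 2.23 Å for O2-C3 and 1.38 Å for C3-H3 and 2.10 Å for C7-C8 at the transition state. For reference, the calculation has C3-H3 at 1.10 Å in the reactant and C7-C8 at 1.51 Å. On the other side it has C8-H3 at 1.10 Å in the product and O2-C3 at 1.45 Å.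

Next we ask how much bonding each contact holds. For the hydrogen the calculation gives a bond order of 0.43 for C8-H3 at the transition state and a bond order of 0.43 for C3-H3. For the two heavy-atom contacts it gives a bond order of 0.23 for O2-C3 and a bond order of 0.22 for C7-C8. The aldehyde unit shows a bond order of 1.44 for O2-C6 and a bond order of 1.47 for C6-C7.

On how far each has come: C7-C8 stands at 77% of its change in bond order, and O2-C3 stands at 25% of its change in bond order. For the two bonds to hydrogen: C3-H3 stands at 55% of its change in bond order, and C8-H3 stands at 46% of its change in bond order. As an average, the four forming and breaking bonds have made 50% of their change in bond order on average.

What do the charges say about O2 and H3? On the oxygen the calculation gives -0.39 e on O2 in the reactant and -0.53 e on O2 at the transition state. On the hydrogen it gives 0.14 e on H3 in the reactant and 0.18 e on H3 at the transition state.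

Now the energies. The calculation gives a barrier above the reactant that comes to 70.0 kcal/mol. Between the two sides it gives a 2.5 kcal/mol reaction energy. For the way back it gives a reverse barrier above the product that comes to 67.5 kcal/mol. So at this level the forecaster's guess that the product would be the more stable side does not hold.

We go through the items one by one. On the breaking bond to hydrogen: the blind forecast of 1.35 Å for C3-H3 at the transition state was 0.03 Å too short, which counts as a hit. On the carbon-oxygen contact: the forecast of 2.10 Å for O2-C3 was 0.13 Å too short, which counts as a hit. On the position of the saddle point: the blind forecast that the transition state would be central holds: the transition state is central. On the height: the blind forecast of 42.0 kcal/mol for the barrier was 28.0 kcal/mol too low.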